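Which bonds have to be made and broken in `c1cncc(/[CH:8]=[CH:7]/[CH2:2][B:6]2OCCO2)c1>>c1cncc([C@@H:8]([CH:7]=[CH2:2])[B:6]2OCCO2)c1`, and how high is the barrier?

The bond to be made is B6-C8, and the bond to be broken is B6-C2. As drawn, from left to right, this step is a 1,3-borotropic shift of an allylboron compound.

Start with the reactant. It is a pyridine ring that carries a chain of three carbons at its three-position. C8 is the end of the chain bound to the ring: it bears the ring and one hydrogen, and a double bond joins it to C7. C7 bears one hydrogen, and a single bond joins it to C2. C2 is a methylene carbon with two hydrogens, and its remaining bond goes to the boron atom B6. The double bond C7-C8 is drawn trans, with the pyridine ring and C2 on opposite sides of it. B6 belongs to a five-membered ring of boron, two oxygens and two methylene carbons, and its bond to C2 lies outside that ring.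

Boron changes its carbon partner, from one end of the chain to the end that holds the pyridine ring. The sequence C2, C7, C8 stays intact, each of these carbons keeps its hydrogens, and both rings keep all their bonds. Within the chain, C2-C7 rises to a double bond and C7-C8 drops to a single bond.

The product has a terminal vinyl group made of C7 and C2. C8 now bears boron, the pyridine ring, hydrogen and that vinyl group, and it is a stereocentre, drawn with one defined configuration.

Geometries from B3LYP-D3(BJ)/def2-SVP; on them electronic energies in the gas phase, barriers from the reactant at its lowest located minimum. Between M06-2X/def2-TZVP and ωB97M-V/def2-TZVP this step's barrier moves by +1.6 kcal/mol: from 38.9 kcal/mol to 40.5 kcal/mol. Among the 87 steps of its class computed alike the median move is +1.6 kcal/mol; between +1.2 kcal/mol and +1.8 kcal/mol lie eight of ten: this step lies inside that span. The barrier at M06-2X/def2-TZVP with the class's median added came within 0.4 kcal/mol of the barrier at ωB97M-V/def2-TZVP in eight of ten or more of these steps: allow for as much on a next step of the class. For this step too the sum came within the allowance: 40.5 kcal/mol, 0.0 kcal/mol from its barrier at ωB97M-V/def2-TZVP; without the median added the miss is 1.6 kcal/mol; this step is one of the 87 steps counted.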